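`C=C/[CH:8]=[N+:4](/C)[O-:3].C[C:6](C(F)(F)F)=[CH2:9]>>C=C[C@@H:8]1[N:4](C)[O:3][C@@:6](C)(C(F)(F)F)[CH2:9]1`

`C=C/[CH:8]=[N+:4](/C)[O-:3].CO[C:6](C)=[CH2:9]>>C=C[C@@H:8]1[N:4](C)[O:3][C@@:6](C)(OC)[CH2:9]1`

Each of the two reactions drawn here, read from left to right, is a 1,3-dipolar cycloaddition of a nitrone to an alkene.

The two drawings differ in one group: the trifluoromethyl member has a trifluoromethyl group on C6 of the alkene, and the methoxy member has a methoxy group there. The nitrone is the same in both members: an open chain in which a vinyl group stands on C8, C8 is double-bonded to N4, and N4 carries a methyl group and O3, with a formal positive charge on N4 and a formal negative charge on O3. The alkene partner has a double bond C9-C6, with C9 a methylene end and C6 bearing a methyl group beside the varied group. In both reactions two bonds form, C8-C9 and O3-C6, and C8-N4 and C9-C6 each drops to a single bond. The changed group sits directly on an atom that gains a bond: C6, the carbon that takes up O3. Each product is a neutral five-membered ring of C8, N4, O3, C6 and C9. In it, C8 keeps the vinyl group, N4 keeps its methyl group, and C6 holds the methyl group and the varied group.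

The numbers compared are electronic energies in the gas phase; the zero of both barriers is the separated molecules; the geometries come from B3LYP-D3(BJ)/def2-SVP for both levels; at 1.0 kcal/mol or less a gap counts as too close to call. The trifluoromethyl member's barrier stands at 8.4 kcal/mol and the methoxy member's at 11.5 kcal/mol at B3LYP-D3(BJ)/def2-SVP; the gap is 3.1 kcal/mol, and the lower barrier is the trifluoromethyl member's. At B3LYP-D3(BJ)/def2-TZVP the barrier is 15.4 kcal/mol for the trifluoromethyl member and 17.9 kcal/mol for the methoxy member; the gap is 2.5 kcal/mol, and the lower barrier is the trifluoromethyl member's. From B3LYP-D3(BJ)/def2-SVP to B3LYP-D3(BJ)/def2-TZVP the trifluoromethyl member's barrier moves by +7.0 kcal/mol and the methoxy member's by +6.4 kcal/mol; with its sign, as the methoxy member's barrier less the trifluoromethyl member's, the gap reads +3.1 kcal/mol and then +2.5 kcal/mol: a move of 0.6 kcal/mol. Taking the counted pairs of the class together, 348 pairs of 443 reactions, the sizes of the moves have these medians: 5.6 kcal/mol for a barrier, 0.5 kcal/mol for a gap; for eight of ten gaps the move is 1.0 kcal/mol or less; 252 of the pairs have a gap that is called at B3LYP-D3(BJ)/def2-SVP: at B3LYP-D3(BJ)/def2-TZVP the order is kept in 223 of these, turned round in 2 and too close to call in 27; this pair is one of those counted. For a further pair of this class, the estimate of the gap at B3LYP-D3(BJ)/def2-TZVP is the gap at B3LYP-D3(BJ)/def2-SVP, to within 1.0 kcal/mol in eight cases of ten; the barriers themselves move at least twice as far: 5.6 kcal/mol in the median against 0.5 kcal/mol; none of these numbers says how accurate either level is. For this pair the gap's move is 0.6 kcal/mol: within the 1.0 kcal/mol that covers eight cases of ten; and the order stands: the lower barrier is the trifluoromethyl member's at B3LYP-D3(BJ)/def2-SVP and at B3LYP-D3(BJ)/def2-TZVP.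

How often such an estimate holds was counted on some computed cases of the class; for further cases it may hold less often.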